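The bonds to be made and broken stand in the labelled reaction `COC/[C:4](=[N:7]\C)[O:8][C:9](C)=O>>COC[C:4]([N:7](C)[C:9](C)=O)=[O:8]`. As drawn, from left to right, this step is a Mumm rearrangement. The bond to be made is N7-C9 and the bond to be broken is O8-C9; each side of the arrow is a single open-chain molecule, and the two molecules are isomers. The reactant `C/[N:7]=[C:4](\COC)[O:8][C:9](C)=O` is an isoimide: C4 is double-bonded to N7 and single-bonded to O8, and O8 links C4 to the acetyl group, whose carbonyl carbon is C9. The product `COC[C:4](=[O:8])[N:7](C)[C:9](C)=O` is an imide, in which N7 is single-bonded to two carbonyl carbons, C4 and C9. C4-O8 rises to a double bond and C4-N7 drops to a single bond, so O8, the bridging oxygen of the reactant, is the carbonyl oxygen on C4 in the product. At the reacting atoms, C4 carries a methoxymethyl group, N7 a methyl group, and C9 a methyl group and its own carbonyl oxygen. Throughout this class one molecule becomes another; for both reaction energies the reactant side's energy is taken off the product side's: a difference between the reactant and the product, each at its lowest located minimum; a single level serves throughout, B3LYP-D3(BJ)/def2-SVP in the gas phase, for geometries and harmonic frequencies too; free energies are for ideal gases at 298.15 K, each species at 1 atm. In electronic energy the reaction energy is -18.9 kcal/mol, in free energy -17.1 kcal/mol: this step's correction comes to +1.8 kcal/mol. +1.3 kcal/mol is the entropy term by itself: with the count of molecules unchanged, translation carries over and rotation nearly so; the rest of the correction, +0.5 kcal/mol, is zero-point energy and thermal enthalpy. Over all 14,077 computed steps in which one molecule becomes another, whatever their class, none larger than 26 non-hydrogen atoms, the corrections have their median at 0.0 kcal/mol; -1.7 kcal/mol to +2.8 kcal/mol holds four in five; for any such step of a class not counted here the electronic reaction energy stands as the estimate; margin 2.8 kcal/mol. Set apart as this class, 147 counted steps show a median correction of +1.7 kcal/mol, with +1.0 kcal/mol to +2.3 kcal/mol for four in five; the step told here stands inside that range. The finer rule puts the reaction energy in free energy of a further step of the class at its electronic reaction energy plus 1.7 kcal/mol, margin 0.7 kcal/mol, as far as that range reaches from the median; the margins told here describe the correction's spread, not the reaction energy's accuracy. On this step the coarser rule adds nothing: -18.9 kcal/mol against -17.1 kcal/mol computed, 1.8 kcal/mol apart, inside the coarser rule's margin of 2.8 kcal/mol. The class's rule on this step: -18.9 kcal/mol plus 1.7 kcal/mol gives -17.2 kcal/mol, 0.1 kcal/mol from the computed -17.1 kcal/mol, inside the class's margin of 0.7 kcal/mol; on this step the class's rule is the closer of the two.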